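Take the step as drawn, and look at which groups sit on or next to the reacting atoms: `C/C(C1OCCO1)=[C:2]1/[CH2:8][C:4](=O)[O:9]1>>CC(C1OCCO1)=[C:2]=[CH2:8].O=[C:4]=[O:9]`. The step drawn here, read from left to right, is a loss of carbon dioxide from a 4-alkylidene beta-lactone to an allene.

What do you have on the left? One molecule, built on a four-membered ring that holds one oxygen. Inside that ring, C2 is bonded to O9 and C8, and C4 closes the ring between C8 and O9. C8 is a methylene carbon with two hydrogens. C4 is the carbonyl carbon of the lactone and carries a further oxygen by a double bond outside the ring. C2 has a double bond outside the ring to a carbon that bears a methyl group and a five-membered ring with two oxygens, attached through the carbon between those oxygens.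

And on the right? Two molecules. One is the allene, with C2 as its central carbon and C8 as its methylene end. The other is carbon dioxide, made up of C4, O9 and the former carbonyl oxygen.

Which bonds are gone? C8-C4 breaks, and O9-C2 breaks. Which are new? C8-C2 rises to a double bond, and C4-O9 rises to a double bond.

Reaction energies are differences between the separate, relaxed molecules of the two sides; both levels are run on one set of geometries, from B3LYP-D3(BJ)/def2-SVP; all energies are electronic energies in the gas phase. The reaction energy of this step is 2.9 kcal/mol at B3LYP-D3(BJ)/def2-SVP, -3.5 kcal/mol at B3LYP-D3(BJ)/def2-TZVP, a shift of -6.4 kcal/mol; so the reaction energy changes sign with the level. Over 60 counted steps of this class, the median shift is -6.2 kcal/mol, with eight of ten between -7.3 kcal/mol and -5.8 kcal/mol; this step is among those counted and lies inside that span. For a further step in this class, its reaction energy at B3LYP-D3(BJ)/def2-SVP less 6.2 kcal/mol stands for the one at B3LYP-D3(BJ)/def2-TZVP, give or take 1.1 kcal/mol (how far that span reaches from its median); what the margin covers is the shift's spread among the counted steps, not the error of either level. On this step: 2.9 kcal/mol less 6.2 kcal/mol gives -3.3 kcal/mol; the calculation at B3LYP-D3(BJ)/def2-TZVP has -3.5 kcal/mol, 0.2 kcal/mol away, inside the margin. B3LYP-D3(BJ)/def2-TZVP puts this step's reaction energy too low: on the same geometries ωB97M-V/def2-TZVP gives +3.0 kcal/mol. Whether the step is uphill or downhill therefore depends on the level.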